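Two molecules meet here. One is `CC(C)(C)/[CH:5]=[N+:6](/C)[O-:8]`, in which C5 bears a tert-butyl group and a hydrogen, N6 bears a methyl group and a formal positive charge, and O8 carries the formal negative charge. The other is `C[C:1]#[CH:3]`, a three-carbon alkyne in which C1 bears a methyl group and C3 bears only a hydrogen.

Which bonds must be made? The three-atom unit from C5 through N6 to O8 closes onto the two alkyne carbons, and the reacting atoms form a ring of five. C5 and O8 each need one alkyne carbon, and there are two ways to hand them out.

On the substituted carbon at carbon path, C5-C1 forms and O8-C3 forms, giving `CC(C)(C)[C@@H:5]1[N:6](C)[O:8][CH:3]=[C:1]1C`. The methyl-bearing carbon ends up as the ring neighbour of the carbon with the tert-butyl group. On the substituted carbon at oxygen path, C5-C3 forms and O8-C1 forms, giving `CC(C)(C)[C@H:5]1[N:6](C)[O:8][C:1](C)=[CH:3]1`. There the methyl-bearing carbon is the ring neighbour of O8, and the carbon with the hydrogen stands next to C5.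

What would one expect from the structures alone? The forecaster reasoned that the methyl group would push electron density toward the hydrogen-bearing alkyne carbon. It reasoned that the filled orbital of the alkyne would weigh more on that carbon and the empty one on the methyl-bearing carbon. The forecaster assumed the reverse weighting for the other molecule, with the filled orbital expected to lean on oxygen and the empty one on carbon. Pairing large lobes with large lobes should then join C5 to C3 and O8 to C1. The forecaster argued further that the alkyne methyl group would have to approach the carbon already carrying the tert-butyl group on the other path, whereas next to oxygen it should find room. Both arguments were expected to point the same way. The forecaster judged the methyl group to be a weak electronic influence, so it expected a clear gap of moderate size.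

How do the two saddle points look? At this level of theory the geometry has C5-C1 at 2.24 Å and O8-C3 at 2.12 Å at the substituted carbon at carbon transition state. The rival geometry has C5-C3 at 2.20 Å and O8-C1 at 2.21 Å at the substituted carbon at oxygen transition state. On the position along the way, the transition state is early in both paths.

How high is each climb? As a convention, energies are given in electronic energy at M06-2X/def2-TZVP//B3LYP-D3(BJ)/def2-SVP in the gas phase, unless something else is named, and a barrier is counted from the separated molecules. On the two barriers, the forecast that the substituted carbon at oxygen path would have the lower barrier holds: the barrier on the substituted carbon at oxygen path, 17.6 kcal/mol, is lower than that on the substituted carbon at carbon path, 21.8 kcal/mol. By the calculation, the barrier of the substituted carbon at carbon path lies 4.2 kcal/mol above that of the substituted carbon at oxygen path, and the substituted carbon at oxygen path is favoured over the substituted carbon at carbon path, of the paths computed. On the size of that difference, the forecast of 2.5 kcal/mol for the gap by which the substituted carbon at oxygen path would lie below the other came out 1.7 kcal/mol too small, which counts as a hit.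

Does the level of the geometry give the same order? There the calculation finds that the barrier at B3LYP-D3(BJ)/def2-SVP on the substituted carbon at oxygen path, 11.7 kcal/mol, is lower than that on the substituted carbon at carbon path, 15.5 kcal/mol.

Where does the charge sit at the two saddle points? For what comes next, bond orders are Wiberg bond orders in the IAO basis and charges are IAO charges, at B3LYP-D3(BJ)/def2-SVP. At the carbon end of the three-atom unit the calculation finds that the charge on C5 at the substituted carbon at oxygen transition state, -0.03 e, and that at the substituted carbon at carbon transition state, -0.04 e, are about the same. At the oxygen end it finds that the charge on O8 at the substituted carbon at oxygen transition state, -0.47 e, is more negative than that at the substituted carbon at carbon transition state, -0.44 e. The alkyne carbons can be read one path at a time: the calculation gives a charge of -0.09 e on C1 at the substituted carbon at carbon transition state and a charge of -0.17 e on C3. The other saddle point has a charge of 0.03 e on C1 at the substituted carbon at oxygen transition state and a charge of -0.29 e on C3.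

Which charge comes with the lower barrier in this pair?

In this pair the lower barrier in electronic energy above the separated molecules at M06-2X/def2-TZVP//B3LYP-D3(BJ)/def2-SVP in the gas phase goes with the more negative charge on O8 at the transition state.

Now the reaction energies of the two rings. At this level of theory the reaction energy between the separate, relaxed molecules of the two sides at M06-2X/def2-TZVP on the substituted carbon at oxygen path, -49.9 kcal/mol, is lower than that on the substituted carbon at carbon path, -45.0 kcal/mol. Does the reaction energy go along with the barrier here?

In this pair the lower barrier at M06-2X/def2-TZVP goes with the lower reaction energy between the separate, relaxed molecules of the two sides.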